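Which bonds have to be made and broken in `CN(C)C(=O)C[CH2:3][C:4](=O)[N:6]=[N+:7]=[N-:1]>>CN(C)C(=O)C[CH2:3][N:6]=[C:4]=O.[N:7]#[N:1]`? C3-N6 has to form, and C3-C4 and N6-N7 have to break.

The step drawn here, read from left to right, is a Curtius rearrangement.

Start with the reactant. What is `CN(C)C(=O)C[CH2:3][C:4](=O)[N:6]=[N+:7]=[N-:1]`? It is one open chain with a dimethylamide group at one end and an acyl azide at the other. Read it from the amide end: you meet the amide carbonyl carbon, then an unlabelled methylene, then the methylene carbon C3, then the carbonyl carbon C4, which bears its oxygen. C4 is also bonded to N6, N6 is bonded to N7, and N7 is bonded to the terminal N1. As drawn, N6 and N7 share a double bond, and so do N7 and N1. N7 carries a formal positive charge and N1 a formal negative charge.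

What sits at the reacting atoms beyond those bonds? C3 has two hydrogens and its bond to the unlabelled methylene, and it has them on both sides of the arrow. C4 has its oxygen, drawn with a double bond on both sides. The dimethylamide group stands two carbons away from C3 and is drawn the same on both sides.

How many molecules do you count? One on the left, two on the right. What is new on the right? In `CN(C)C(=O)C[CH2:3][N:6]=[C:4]=O`, C3 bears N6 in place of C4, and C4-N6 rises to a double bond, which gives an isocyanate group with C4 double-bonded to both N6 and its oxygen. N7 and N1 make up `[N:7]#[N:1]`, dinitrogen, with N7-N1 drawn as a triple bond.

Counted from the reactant at its lowest located minimum; in this class one molecule passes through the saddle point; all at B3LYP-D3(BJ)/def2-SVP, geometries and harmonic frequencies too, as an ideal gas at 298.15 K and 1 atm.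

From electronic to Gibbs free energy a barrier adds three changes: zero-point energy, thermal enthalpy, and entropy times minus the temperature.

The barrier goes from 38.7 kcal/mol in electronic energy to 35.4 kcal/mol in free energy: by -3.3 kcal/mol.

By itself the entropy term is -1.0 kcal/mol: on one molecule's way to the saddle point, translation and nearly all rotation stay as they were.

Four in five of 220 counted reactions of the class show a correction from -4.9 kcal/mol to -3.1 kcal/mol, median -3.6 kcal/mol; here it lies inside that range.

Taking 3.6 kcal/mol off the electronic barrier of each of these reactions gave the one in free energy to within 1.3 kcal/mol in at least four cases in five: the margin to keep.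

38.7 kcal/mol less 3.6 kcal/mol leaves 35.1 kcal/mol; computed: 35.4 kcal/mol; the gap, 0.3 kcal/mol, lies inside the margin. On the same geometries the more reliable ωB97M-V/def2-TZVP gives this step an electronic barrier of 30.2 kcal/mol.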